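`C[C:8]1=[C:6](c2ccc(Br)cc2)[CH2:2][S:3](=O)(=O)[CH2:5]1>>C[C:8]([C:6](c1ccc(Br)cc1)=[CH2:2])=[CH2:5].O=[S:3]=O`

`C[C:8]1=[C:6](F)[CH2:2][S:3](=O)(=O)[CH2:5]1>>C[C:8]([C:6](F)=[CH2:2])=[CH2:5].O=[S:3]=O`

The pair shown is made of two reactions of a single class: from left to right as drawn, a cheletropic loss of sulfur dioxide from a 3-sulfolene to a diene each time.

Common to the 4-bromophenyl member and the fluoro member is the frame of the left-hand side: a single molecule built on a five-membered ring. Within that ring, S3 is bonded to C2 and to C5, C2 to C6, C5 to C8, and C6 to C8 by the ring's double bond. S3 carries two doubly bonded oxygen atoms, and C8 carries a methyl group. The right-hand side of each reaction holds two molecules. One is sulfur dioxide, in which S3 has its two oxygen atoms and no bond to carbon. The other is an open-chain diene whose four-carbon backbone runs C2, C6, C8, C5. Between the two sides, the bonds C2-S3 and C5-S3 are gone. C2-C6 and C8-C5 are double bonds on the right-hand side and single bonds on the left, and C6-C8 drops to a single bond. The one group that is changed stands on C6, on both sides of each reaction. C6 is itself an atom whose bonds change: it belongs to C2-C6 and to C6-C8, and it lies two bonds away from S3. In the 4-bromophenyl member, C6 bears a benzene ring through one of its carbons, with bromine on the ring carbon opposite that link. In the fluoro member, a fluorine atom is bonded directly to C6.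

One definition serves both members: right-hand side less left-hand side, taken between the separate, relaxed molecules of the two sides; the level B3LYP-D3(BJ)/def2-SVP and the gas phase are common to the four reaction energies; lower means further towards the negative; at 1.0 kcal/mol or less apart, two reaction energies are too close to call; reactants and products keep the structures optimised at B3LYP-D3(BJ)/def2-SVP, where their harmonic frequencies are computed as well; each free energy is that of ideal gases at 1 atm and 298.15 K; where one molecule becomes two, vibration is traded for the free motion of a further molecule, and the entropy so gained puts the reaction energy in free energy below the electronic one.

In electronic energy, 10.1 kcal/mol is computed as the reaction energy of the 4-bromophenyl member, 5.1 kcal/mol as that of the fluoro member: the fluoro member is lower in reaction energy by 5.0 kcal/mol.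

Taken in free energy, the reaction energy is -5.9 kcal/mol in the 4-bromophenyl member's case and -10.8 kcal/mol in the fluoro member's; the fluoro member's reaction energy is the lower of the two, by 4.9 kcal/mol.

The difference, the fluoro member's reaction energy less the 4-bromophenyl member's, is what a formal exchange would cost or give: the fluoro member's reaction forwards together with the 4-bromophenyl member's backwards.

The shifts from electronic energy to free energy are -16.0 kcal/mol (the 4-bromophenyl member) and -15.9 kcal/mol (the fluoro member); the difference reads -5.0 kcal/mol in electronic energy and -4.9 kcal/mol in free energy and so changes by 0.1 kcal/mol.

Within the class (365 counted pairs from 285 reactions), 0.4 kcal/mol is the median size of a difference's change, 16.4 kcal/mol that of a reaction energy's shift; in eight pairs out of ten the change is 0.8 kcal/mol or less; a lower member can be named in electronic energy in 269 pairs: in free energy the same member is lower in 248, the other in none, and the call is too close in 21; this pair is part of that count.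

Given a further pair from this class, the difference in electronic energy is kept as the estimate in free energy, with 0.8 kcal/mol either way covering eight cases out of ten; in 248 of the 269 ranked pairs the lower member stays the same; single reaction energies are shifted at least twice as much, 16.4 kcal/mol against 0.4 kcal/mol in the median; the accuracy of the harmonic treatment is not what these counts test.

This pair: a change of 0.1 kcal/mol in the difference, within the 0.8 kcal/mol that covers eight pairs in ten; in electronic energy as in free energy, the lower reaction energy belongs to the fluoro member.

How often such an estimate holds was counted on some computed cases of the class; for further cases it may hold less often.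

The electronic reaction energies are better taken from ωB97M-V/def2-TZVP, which on the same geometries gives +19.1 kcal/mol for the 4-bromophenyl member and +15.1 kcal/mol for the fluoro member. In free energy that makes +3.1 kcal/mol for the 4-bromophenyl member, which is uphill, not downhill.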